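`Cl[C:1]1=[CH:5]C[CH:3]=[CH:8]1.C/[N:9]=[CH:7]/c1ccccc1Cl`

In the diene, a five-membered ring, the chlorine sits on C1, a ring neighbour of C5, and a methylene group links C5 to C3. In the imine a methyl group sits on N9, and C7 carries a phenyl ring with chlorine in the ortho position. The reaction as drawn is `Cl[C:1]1=[CH:5]C[CH:3]=[CH:8]1.C/[N:9]=[CH:7]/c1ccccc1Cl>>C[N:9]1[C@@H:3]2C[C@@H:5]([C:1](Cl)=[CH:8]2)[C@@H:7]1c1ccccc1Cl`.

As drawn, from left to right, this step is a hetero-Diels-Alder reaction of a diene with a heterodienophile.

What must change? C5-C7 forms and C3-N9 forms. C1-C8 rises to a double bond. C5-C1 drops to a single bond, C8-C3 drops to a single bond and C7-N9 drops to a single bond. At the transition state the reacting atoms form a ring of six atoms, and its shape is exo.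

What should the energies look like? The forecaster reasoned that the imine would be only weakly electrophilic. It thought that the locked ring of the diene would help. The forecaster concluded that neither partner would be strongly polarized toward the other. The forecaster expected the reaction to release energy since two pi bonds would become two sigma bonds. It reasoned that an imine would gain less than an alkene.

How high is the climb? What follows is electronic energy at ωB97M-V/def2-TZVP on geometries from B3LYP-D3(BJ)/def2-SVP in the gas phase, with each barrier counted from the separated molecules, wherever nothing else is named. For the saddle point, the calculation finds a barrier that comes to 20.3 kcal/mol in electronic energy above the separated molecules at ωB97M-V/def2-TZVP//B3LYP-D3(BJ)/def2-SVP in the gas phase.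

The blind forecast of 24.0 kcal/mol for the barrier in electronic energy above the separated molecules at ωB97M-V/def2-TZVP//B3LYP-D3(BJ)/def2-SVP in the gas phase lies 3.7 kcal/mol over the calculated value.

What does the kind of energy do? Zero-point energy is the vibrational energy that every molecule retains in its lowest vibrational state. Counting it, the step shows a barrier that comes to 22.4 kcal/mol in electronic energy with zero-point energy above the separated molecules at ωB97M-V/def2-TZVP//B3LYP-D3(BJ)/def2-SVP in the gas phase. Enthalpy comes next, with a barrier that comes to 21.5 kcal/mol in enthalpy above the separated molecules at ωB97M-V/def2-TZVP//B3LYP-D3(BJ)/def2-SVP in the gas phase. In free energy the step has a barrier that comes to 36.5 kcal/mol in free energy (harmonic, 1 atm) above the separated molecules at ωB97M-V/def2-TZVP//B3LYP-D3(BJ)/def2-SVP in the gas phase. A change in the treatment of low modes gives a barrier that comes to 37.3 kcal/mol in free energy (low modes after Grimme, 1 atm) above the separated molecules at ωB97M-V/def2-TZVP//B3LYP-D3(BJ)/def2-SVP in the gas phase. With harmonic modes, the other standard state brings a barrier that comes to 34.6 kcal/mol in free energy (harmonic, 1 M) above the separated molecules at ωB97M-V/def2-TZVP//B3LYP-D3(BJ)/def2-SVP in the gas phase.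

What do other levels give? Level after level on the same structures (the saddle point and the minima on both sides, from B3LYP-D3(BJ)/def2-SVP), the barrier in electronic energy above the separated molecules in the gas phase reads 15.1 kcal/mol at B3LYP-D3(BJ)/def2-SVP, 17.9 kcal/mol at M06-2X/6-311+G(d,p), 12.2 kcal/mol at PBE0-D3(BJ)/def2-SVP, 16.2 kcal/mol at PBE0-D3(BJ)/def2-TZVP and 20.3 kcal/mol at ωB97M-V/def2-TZVP.

Does a continuum solvent move the figure? At B3LYP-D3(BJ)/def2-SVP, in electronic energy, the SMD (solvation model based on density) continuum model of toluene in place of the gas phase raises the barrier, counted from the separated molecules, by 1.9 kcal/mol. The other solvent makes a further case: at B3LYP-D3(BJ)/def2-SVP, in electronic energy, the SMD (solvation model based on density) continuum model of acetonitrile in place of the gas phase raises the barrier, counted from the separated molecules, by 2.2 kcal/mol.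

Where does the step lead? The path ends with a reaction energy of -11.8 kcal/mol in electronic energy between the minima at the two ends of the path at ωB97M-V/def2-TZVP//B3LYP-D3(BJ)/def2-SVP in the gas phase.

The blind forecast of -18.0 kcal/mol for the reaction energy in electronic energy between the separate, relaxed molecules of the two sides at ωB97M-V/def2-TZVP//B3LYP-D3(BJ)/def2-SVP in the gas phase lies 1.7 kcal/mol over the calculated value and counts as a hit.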